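`Fc1ccccc1CC[S@H+:3][SiH2-:5]`

Si5-H3 has to be made and S3-H3 has to be broken in `Fc1ccccc1CC[S@H+:3][SiH2-:5]>>Fc1ccccc1CC[S:3][SiH3:5]`. Reading the left side as drawn, S3 carries a plus charge, the hydrogen H3 and the two-carbon chain that leads to the fluorinated benzene ring, while Si5 carries a minus charge and two hydrogens of its own. On the right both charges are gone, S3 is bonded to the chain and to Si5, and Si5 holds three hydrogens. H3 is the one atom that changes partner. As drawn, from left to right, this step is a shift of a hydrogen from sulfur to silicon in the Lewis adduct of a silylene with a single thiol molecule, the second half of the insertion into the S-H bond, computed in the gas phase.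

As a synthetic chemist, I have three plain questions about that hydrogen shift. How much energy does it take to carry H3 across from S3 to Si5? How far does that number differ from one level of theory to another for this one saddle point? And how much energy comes out once the hydrogen has arrived?

The saddle point and the minima on both sides were optimised at B3LYP-D3(BJ)/def2-SVP. The level is B3LYP-D3(BJ)/def2-SVP in the gas phase, the energies are given in electronic energy and a barrier is counted from the reactant at its lowest located minimum, unless something else is named.

Take the dispersion term to begin with. Here, at B3LYP-D3(BJ)/def2-SVP, in electronic energy, the D3(BJ) dispersion term raises the barrier, counted from the reactant at its lowest located minimum, by 3.3 kcal/mol. Now change the functional and the basis set at once. In that case, with B3LYP-D3(BJ)/def2-SVP as the reference, M06-2X/def2-TZVP//B3LYP-D3(BJ)/def2-SVP gives a barrier, counted from the reactant at its lowest located minimum, that is 2.0 kcal/mol higher, in electronic energy in the gas phase.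

What height, then, does each level give for the shift of H3? One set of structures, the saddle point and the minima on both sides as optimised at B3LYP-D3(BJ)/def2-SVP, gives a barrier in electronic energy above the reactant at its lowest located minimum in the gas phase of 18.9 kcal/mol at B3LYP-D3(BJ)/def2-SVP, 15.6 kcal/mol at B3LYP/def2-SVP and 20.9 kcal/mol at M06-2X/def2-TZVP.

Now the far side of the saddle point, where the neutral product `Fc1ccccc1CC[S:3][SiH3:5]` has H3 on Si5. For the whole step, the calculation arrives at a reaction energy of -40.3 kcal/mol in electronic energy between the reactant and the product, each at its lowest located minimum at B3LYP-D3(BJ)/def2-SVP in the gas phase. Next in the same order of levels comes a reaction energy of -41.8 kcal/mol in electronic energy between the reactant and the product, each at its lowest located minimum at B3LYP/def2-SVP//B3LYP-D3(BJ)/def2-SVP in the gas phase. The third entry is a reaction energy of -42.1 kcal/mol in electronic energy between the reactant and the product, each at its lowest located minimum at M06-2X/def2-TZVP//B3LYP-D3(BJ)/def2-SVP in the gas phase.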